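Groups on the reacting atoms first, read off the drawing: `Clc1ccc([N:6]=[N+:9]=[N-:3])cc1.c1cc([C:4]#[CH:2])co1>>Clc1ccc(-[n:6]2[n:9][n:3][cH:2][c:4]2-c2ccoc2)cc1`. On the azide side, N6 is the nitrogen bonded to the aryl ring, and that ring has its chlorine on the carbon opposite the one bearing N6. N9 is the middle nitrogen of the chain, with a formal plus charge, and N3 is the end nitrogen, with a formal minus charge. On the alkyne side, C4 bears the furan ring, bonded through a ring carbon that is one atom removed from the ring oxygen, while C2 bears a hydrogen.

As drawn, from left to right, this step is a 1,3-dipolar cycloaddition of an azide to an alkyne.

Reading across the arrow, N6-C4 forms and N3-C2 forms, and these are the two new bonds. In the product, N6, N9, N3, C2 and C4 make up a ring of five atoms, and the formal charges of the chain are gone. The aryl ring on N6 and the furan ring on C4 end up on neighbouring ring atoms, with the hydrogen on C2 next to N3.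

Now the saddle point between the two ends. The open questions: how high is it, from which starting point is that height counted, and how far does the number move from one level to another?

For these notes, the setting, unless another is named: electronic energy, ωB97M-V/def2-TZVP//B3LYP-D3(BJ)/def2-SVP, the gas phase, with a barrier measured from the separated molecules. On that footing, the saddle point has a barrier of 18.9 kcal/mol in electronic energy above the separated molecules at ωB97M-V/def2-TZVP//B3LYP-D3(BJ)/def2-SVP in the gas phase.

The two partners also form a complex, and this minimum at the reactant end of the path is a starting point of its own. Counted from there, the same saddle point has a barrier of 25.9 kcal/mol in electronic energy above the complex of the two partners at ωB97M-V/def2-TZVP//B3LYP-D3(BJ)/def2-SVP in the gas phase.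

How far apart do the two zeros lie at the level of the geometry itself? Counted from the complex of the two partners the barrier in electronic energy at B3LYP-D3(BJ)/def2-SVP in the gas phase is 8.8 kcal/mol higher than counted from the separated molecules. One caution: in a basis of this size each partner borrows the other's basis functions once the two are close, which lowers the complex and the transition state by a few kcal/mol against the separated molecules (basis-set superposition).

Next question: what happens when the structures stay put and the energy alone is recomputed? Side by side, on the geometries optimised at B3LYP-D3(BJ)/def2-SVP, the saddle point's and those of the minima on both sides, the barrier in electronic energy above the separated molecules in the gas phase comes to 12.5 kcal/mol at B3LYP-D3(BJ)/def2-SVP, 15.9 kcal/mol at B3LYP-D3(BJ)/def2-TZVP, 21.9 kcal/mol at M06-2X/def2-TZVP, 20.7 kcal/mol at ωB97X-D/def2-TZVP and 18.9 kcal/mol at ωB97M-V/def2-TZVP.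

Now the shifts, each taken one at a time against the level of the geometry.

Set against B3LYP-D3(BJ)/def2-SVP, B3LYP-D3(BJ)/def2-TZVP//B3LYP-D3(BJ)/def2-SVP raises the barrier, counted from the separated molecules, by 3.4 kcal/mol; both barriers are in electronic energy in the gas phase.

Set against B3LYP-D3(BJ)/def2-SVP, ωB97X-D/def2-TZVP//B3LYP-D3(BJ)/def2-SVP raises the barrier, counted from the separated molecules, by 8.2 kcal/mol; both barriers are in electronic energy in the gas phase.

Set against B3LYP-D3(BJ)/def2-SVP, M06-2X/def2-TZVP//B3LYP-D3(BJ)/def2-SVP raises the barrier, counted from the separated molecules, by 9.4 kcal/mol; both barriers are in electronic energy in the gas phase.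

Last, where does the step lead, from the complex to the ring?

The path shows a reaction energy that comes to -60.6 kcal/mol in electronic energy between the minima at the two ends of the path at B3LYP-D3(BJ)/def2-SVP in the gas phase.

The step ends with a reaction energy that comes to -63.4 kcal/mol in electronic energy between the minima at the two ends of the path at ωB97M-V/def2-TZVP//B3LYP-D3(BJ)/def2-SVP in the gas phase.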